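Start at the reactant end of the path, where every bond is still as drawn on the left-hand side: `CC[N+:4](=[CH2:5])[O-:9].C/[CH:1]=[CH:8]/C(F)(F)F>>CC[N:4]1[CH2:5][C@@H:1](C)[C@H:8](C(F)(F)F)[O:9]1`. As drawn, from left to right, this step is a 1,3-dipolar cycloaddition of a nitrone to an alkene.

The nitrone is `CC[N+:4](=[CH2:5])[O-:9]`. It has an ethyl group on N4, and N4 carries the formal positive charge. N4 has a double bond to the methylene end C5 and a single bond to O9, and O9 carries the formal negative charge. The three atoms C5, N4 and O9 make up the chain that has to take up the alkene.

The alkene is `C/[CH:1]=[CH:8]/C(F)(F)F`. Its double bond runs between C1 and C8. C1 carries a methyl group, C8 carries the trifluoromethyl group, and the two groups are drawn trans across the double bond.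

Now the right-hand side, `CC[N:4]1[CH2:5][C@@H:1](C)[C@H:8](C(F)(F)F)[O:9]1`. The formal charges are gone and there is a five-membered ring, which runs N4, C5, C1, C8, O9 and back to N4. The ethyl group stays on N4, the methyl group on C1 and the trifluoromethyl group on C8.

Reading across the arrow, two bonds form: C5-C1 and O9-C8. C5-N4 drops to a single bond, and C1-C8 drops to a single bond. No atom leaves, so the two molecules simply become one.

That much can be read from the drawing. The rest needs numbers. For what comes next, the level is B3LYP-D3(BJ)/def2-SVP in the gas phase, the energies are given in electronic energy and a barrier is counted from the complex of the two partners, unless something else is named. The bond orders are of Wiberg's kind, in the IAO basis.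

The reacting atoms form a ring of five at the transition state, and that ring is the endo one, with the methyl group as the reference group.

Where on the path does the transition state lie? The transition state comes at 47% of the stretch of the path in which the bonds change.

How high is it? The calculation finds a 12.4 kcal/mol barrier in electronic energy above the complex of the two partners at B3LYP-D3(BJ)/def2-SVP in the gas phase. Beside it stands a 15.8 kcal/mol barrier in electronic energy above the complex of the two partners at ωB97M-V/def2-TZVP//B3LYP-D3(BJ)/def2-SVP in the gas phase.

How far have the bond changes come there? Judged by how far the bond changes have come at the transition state, 39% on average (under 40% early, over 60% late), the transition state is early; the per cent of the stretch says where it lies on the way, which is another measure. The path runs in one stage.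

Now look at C5-C1 and O9-C8, the two new bonds. 51% of the way along the stretch of the path in which the bonds change, the electronic energy at B3LYP-D3(BJ)/def2-SVP in the gas phase lies 12.3 kcal/mol above the complex of the two partners; C5-C1 measures 2.05 Å (bond order 0.50), O9-C8 measures 2.10 Å (0.38).

Stay with the same pair, C5-C1 and O9-C8, as the ring closes. 96% of the way along that stretch, the energy lies at -13.6 kcal/mol; C5-C1 measures 1.58 Å (bond order 0.94), O9-C8 measures 1.61 Å (0.85).

From the point at 96% of that stretch the energy has 9.9 kcal/mol yet to fall to the minimum at the product end of the path. The step as a whole comes out with a reaction energy that comes to -23.5 kcal/mol in electronic energy between the minima at the two ends of the path at B3LYP-D3(BJ)/def2-SVP in the gas phase.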